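A: The forecaster saw the structures, the bonds that change, the level and the medium. It saw no number of the calculation.

B: Then let us look at what it had.

A: Here is the step as drawn: `C[C:7](C[C:9](=O)[NH:4]O)=[O:2]>>C[C:7]1([NH:4]O)C[C:9](=O)[O:2]1`.

B: Read the left side for me.

A: C7 is a ketone carbon. It bears a methyl group, a double bond to O2 and a methylene group. That methylene group leads to C9, which carries a carbonyl oxygen and N4. N4 bears a hydroxyl group and a hydrogen.

B: And the right side?

A: C7 now bears N4 and O2 beside its methyl and methylene groups. O2 is joined to C9, so a ring of four atoms closes: C7, O2, C9 and the methylene carbon. N4-C7 forms and C9-O2 forms. N4-C9 breaks, and C7-O2 drops to a single bond.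

B: What did the forecaster make of the cost?

A: The forecaster pictured O2 and N4 bridging C7 and C9 at once. It reasoned that both carbons would pyramidalize in such an arrangement. It expected the cost to come from the amide at C9 giving way, from C7 turning tetrahedral and from closing a four-membered lactone.

B: And the position of the saddle point?

A: The forecaster reasoned that the step would trade an amide and a ketone for an ester and a carbon bearing both nitrogen and oxygen. It expected a markedly uphill step. It concluded that the transition state should resemble the product and be late.

B: What would that mean for the distances?

A: It expected both forming bonds to be fairly short already. The forecaster judged oxygen attack on C9 to be the more favorable partial process, and it expected nitrogen transfer onto C7 to lag.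

B: Now the calculation. What is the energy convention?

A: Barriers are counted from the minimum at the reactant end of the path; unless something else is named they are given in electronic energy, in the gas phase, at ωB97M-V/def2-TZVP//B3LYP-D3(BJ)/def2-SVP.

B: How high is the climb?

A: The calculation arrives at a barrier in electronic energy above the minimum at the reactant end of the path at ωB97M-V/def2-TZVP//B3LYP-D3(BJ)/def2-SVP in the gas phase that comes to 64.1 kcal/mol. The blind forecast of 58.0 kcal/mol for the barrier in electronic energy above the minimum at the reactant end of the path at ωB97M-V/def2-TZVP//B3LYP-D3(BJ)/def2-SVP in the gas phase came out 6.1 kcal/mol too low.

B: Take the nitrogen end next. What happens at C7?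

A: For this bond the calculation has an N4-C7 distance of 1.45 Å at the product end of the path. The path passes through an N4-C7 distance of 1.55 Å at the transition state. The forecast of 1.95 Å for N4-C7 came out 0.40 Å too long.

B: And the oxygen end?

A: This bond comes in at a C9-O2 distance of 1.38 Å at the product end of the path and a C9-O2 distance of 2.05 Å at the transition state. The forecast of 1.85 Å for C9-O2 came out 0.20 Å too short.

B: What of the bond that leaves C9?

A: That one runs from an N4-C9 distance of 1.36 Å at the reactant end of the path to an N4-C9 distance of 1.86 Å at the transition state.

B: Where does the charge go?

A: By bond order is meant the Wiberg bond order in the IAO basis, by charge the IAO charge, at B3LYP-D3(BJ)/def2-SVP. The optimised structures assign a charge of -0.40 e on O2 at the reactant end of the path and a charge of -0.62 e on O2 at the transition state. Beside these stand a charge of 0.42 e on C9 at the reactant end of the path and a charge of 0.50 e on C9 at the transition state.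

B: How far has each bond come?

A: The computed structure carries N4-C7 with a bond order of 0.80 and C9-O2 with a bond order of 0.31. The remaining two show N4-C9 with a bond order of 0.47 and C7-O2 with a bond order of 1.13. N4-C7 stands at 80% of its change in bond order; C9-O2 stands at 30% of its change in bond order; N4-C9 stands at 62% of its change in bond order. The forecast that nitrogen transfer onto C7 would lag does not hold: N4-C7 is further along than C9-O2. On average the three forming and breaking bonds stand at 57% of their change in bond order.

B: How many stages does the path have, and where does the saddle point lie on it?

A: The path runs in one stage. The blind forecast that the transition state would be late does not hold: the saddle point is central.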